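The frontier orbital energies of the two reacting molecules open the analysis of the step `C[CH:9]=[N+:5]=[N-:4].C[C:7]#[C:3]Cc1ccccc1>>C[C@@H:9]1[N:5]=[N:4][C:7](C)=[C:3]1Cc1ccccc1`. Here partner A is `C[CH:9]=[N+:5]=[N-:4]`, which bears N4, N5 and C9, and partner B is `C[C:7]#[C:3]Cc1ccccc1`, which bears C3 and C7. The level is ωB97X-D/def2-SVP//B3LYP-D3(BJ)/def2-SVP in the gas phase, the energies are given in free energy (harmonic, 1 M) and a barrier is counted from the separated molecules, unless something else is named. Partner A places the HOMO of partner A at -5.7 eV at B3LYP-D3(BJ)/def2-SVP and the LUMO of partner A at -1.2 eV at B3LYP-D3(BJ)/def2-SVP. Partner B places the HOMO of partner B at -6.6 eV at B3LYP-D3(BJ)/def2-SVP and the LUMO of partner B at -0.3 eV at B3LYP-D3(BJ)/def2-SVP. Which pairing of an occupied with an empty orbital lies closer in energy? The gap from the HOMO of partner A to the LUMO of partner B at B3LYP-D3(BJ)/def2-SVP, 5.4 eV, and the gap from the HOMO of partner B to the LUMO of partner A at B3LYP-D3(BJ)/def2-SVP, 5.4 eV, are about the same.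

As drawn, from left to right, this step is a 1,3-dipolar cycloaddition of a diazo compound to an alkyne.

The drawn structures show what must change. C9 bears a methyl group and a hydrogen and is bonded to N5, which carries the positive formal charge and is bonded to N4, the terminal atom with the negative formal charge. In partner B, C7 bears a methyl group and C3 a benzyl group. Two new bonds form, C9-C3 and N4-C7, so a five-membered ring closes through C9, N5, N4, C7 and C3. C9-N5 drops to a single bond, and C3-C7, a triple bond in partner B, is a double bond in the product. Do these changes run through a single stretch of the path or through separate ones? Along the path the bonds change in one stage.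

How long are the new bonds at the saddle point? The optimised structure, with a single imaginary frequency of 445i cm-1, has 2.27 Å for C9-C3 and 2.33 Å for N4-C7 at the transition state. Charges are IAO charges and bond orders are Wiberg bond orders in the IAO basis, at B3LYP-D3(BJ)/def2-SVP. How far have the bonds come there? The bond order of C9-C3 at the transition state, 0.29, and that of N4-C7, 0.24, are about the same. Of the bonds already in place, the saddle point has C9-N5 with a bond order of 1.31 at the transition state, C3-C7 with a bond order of 2.50 and N5-N4 with a bond order of 2.27. The two forming bonds have made 26% of their change in bond order on average, and the saddle point is early.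

Does charge pass between the partners on the way to this point? Partner A has given up 0.09 e of charge at the transition state, and partner B has taken up 0.09 e of charge at the transition state. C9 carries -0.23 e on C9 at the reactant end of the path and then -0.13 e on C9 at the transition state. N4 carries -0.19 e on N4 at the reactant end of the path and then -0.12 e on N4 at the transition state.

What does it cost to bend each partner into this shape, and what do the bent partners get back from each other? The electronic distortion energy of partner A at B3LYP-D3(BJ)/def2-SVP in the gas phase, 16.6 kcal/mol, is larger than that of partner B, 11.1 kcal/mol. Set against this cost stands an electronic interaction energy of -16.6 kcal/mol between the two distorted partners at the transition state at B3LYP-D3(BJ)/def2-SVP in the gas phase. How high is the whole climb? The calculation gives a 29.2 kcal/mol barrier above the separated molecules, in free energy (harmonic, 1 M) at ωB97X-D/def2-SVP//B3LYP-D3(BJ)/def2-SVP in the gas phase. The computed step ends with a -44.2 kcal/mol reaction energy between the separate, relaxed molecules of the two sides, in free energy (harmonic, 1 M) at ωB97X-D/def2-SVP//B3LYP-D3(BJ)/def2-SVP in the gas phase.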